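The question is what separates the path from `CCO[CH2:8][C:1][Cl:9]` to the Z-alkene `CCO/C=C\Cl` from the path to the E-alkene `CCO/C=C/Cl`, and how high the barrier is on each.

H8-C1 has to form and H8-C8 has to break. With the atoms labelled, the reactant is `CCO[CH2:8][C:1][Cl:9]`. C8 carries the ethoxy group and two hydrogens, one of them H8; C1 carries Cl9 and no hydrogen at all. H8 moves from C8 to its neighbour C1, and C8-C1 rises to a double bond. Cl9 stays on C1 and the ethoxy group stays on C8. The two paths share these bond changes, written as `CCO[CH2:8][C:1][Cl:9]>>CCO/[CH:8]=[CH:1]\[Cl:9]` for the Z-alkene and `CCO[CH2:8][C:1][Cl:9]>>CCO/[CH:8]=[CH:1]/[Cl:9]` for the E-alkene. The two drawings differ in one thing alone, the arrangement about the new double bond. In the Z-alkene the ethoxy group and Cl9 stand on the same side of C8-C1; in the E-alkene they stand on opposite sides. The fork lies in that name: the list of bonds made and broken is one list for both paths.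

Several questions stay open. How high is the barrier on the way to each alkene? How far has the structure moved from reactant toward product when it reaches each transition state? Of the two bonds to H8, which has come further at each transition state? Does the arrangement about C8-C1 leave any trace in the charges on H8, C8 and C1? What reaction energy does each path come to?

Both paths begin at this one reactant. Now to the heights: what follows is electronic energy at ωB97M-V/def2-TZVP on geometries from B3LYP-D3(BJ)/def2-SVP in the gas phase wherever nothing else is named, with each barrier counted from the reactant at its lowest located minimum. Carried to its transition state, each path has its barrier, and the calculation finds that the barrier in electronic energy above the reactant at its lowest located minimum at ωB97M-V/def2-TZVP//B3LYP-D3(BJ)/def2-SVP in the gas phase on the E-alkene path, 5.9 kcal/mol, and that on the Z-alkene path, 5.1 kcal/mol, are about the same. Written as one gap, the barrier in electronic energy above the reactant at its lowest located minimum at ωB97M-V/def2-TZVP//B3LYP-D3(BJ)/def2-SVP in the gas phase of the Z-alkene path and that of the E-alkene path lie 0.8 kcal/mol apart, which counts as about the same. The Z-alkene path and the E-alkene path lie too close to name a winner.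

The remaining questions concern the structures at the two transition states, and they need a word on the measures used. The bond orders are of Wiberg's kind, in the IAO basis and the charges are IAO charges, at B3LYP-D3(BJ)/def2-SVP. How far has each structure come from the reactant toward its alkene? The transition state is early in both paths. Next the moving hydrogen: on the Z-alkene path, has H8 gone further in leaving C8 or in reaching C1? H8-C8 and H8-C1 are about equally far along at the Z-alkene transition state. The E-alkene path has the same two bonds to H8 in play, and for it H8-C8 and H8-C1 are about equally far along at the E-alkene transition state. Set side by side, do the two transition states part in their progress or their charges? The two paths are about the same in the mean share of their change in bond order that the two forming and breaking bonds have made, the charge on H8, the charge on C8, the charge on C1 and the synchronicity, all at the transition state.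

Beyond each transition state lies its alkene. What reaction energy does each path come to? The reaction energy in electronic energy between the separate, relaxed molecules of the two sides at ωB97M-V/def2-TZVP//B3LYP-D3(BJ)/def2-SVP in the gas phase on the E-alkene path, -60.3 kcal/mol, and that on the Z-alkene path, -59.5 kcal/mol, are about the same. A last look at the two barriers finds that the barrier in electronic energy above the reactant at its lowest located minimum at B3LYP-D3(BJ)/def2-SVP in the gas phase on the E-alkene path, 5.7 kcal/mol, and that on the Z-alkene path, 5.0 kcal/mol, are about the same.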